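Which bonds have to be made and broken in `CC/[N:8]=[C:9](\c1ccncc1)[N:1](C)[C:6](C)=O>>CC[N:8](/[C:9](c1ccncc1)=[N:1]/C)[C:6](C)=O`, and how high is the barrier of this step?

As drawn, from left to right, this step is a 1,3-shift of an acyl group between the two nitrogens of an amidine.

The bond to be made is C6-N8, and the bond to be broken is C6-N1. C6 therefore changes its nitrogen partner, and both of those nitrogens are attached to C9.

Let us go through the reactant atom by atom. Start with C9, the carbon of the amidine. As drawn, it has a double bond to N8, a single bond to N1, and a single bond to a pyridine ring. That six-membered ring is joined through the ring carbon para to the ring nitrogen, and its own bonds stay as drawn throughout the step. N8 bears an ethyl group and is bonded to C9, and it has no bond to C6 in the reactant. N1 has three single bonds: one to C9, one to a methyl group and one to C6. C6 is the carbonyl carbon of an acetyl group, so besides N1 it bears a methyl group and a double bond to oxygen.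

The drawn structures show two further changes, both within the amidine. N1-C9 rises to a double bond, and C9-N8 drops to a single bond.

Reactant and product hold the same atoms, so one molecule turns into an isomer of itself. What is new in the product is the acetyl group on N8, which now bears it beside the ethyl group, while N1 bears the methyl group and has its double bond to C9.

On geometries from B3LYP-D3(BJ)/def2-SVP throughout: electronic energies in the gas phase, with barriers from the reactant at its lowest located minimum. -1.7 kcal/mol: by so much this step's barrier moves from M06-2X/def2-TZVP, 33.7 kcal/mol, to ωB97M-V/def2-TZVP, 32.0 kcal/mol. The 49 steps of its class computed alike show -1.7 kcal/mol in the median for that change, eight of ten between -2.0 kcal/mol and -1.3 kcal/mol: this step lies inside that span. A next step of this class computed alike: its barrier at M06-2X/def2-TZVP plus the class's median, give or take 0.4 kcal/mol, is what to expect at ωB97M-V/def2-TZVP: it held in eight of ten or more of these steps. For this step the sum is 32.0 kcal/mol and the barrier at ωB97M-V/def2-TZVP 32.0 kcal/mol: 0.0 kcal/mol apart, within the allowance; without the median added the miss is 1.7 kcal/mol; this step is itself among the 49 steps counted.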